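`O=c1o[cH:4][cH:7][cH:9][c:5]1C(F)(F)F.COB(OC)[C:3]#[CH:8]>>COB(OC)[C:3]1=[CH:8][C@H:4]2OC(=O)[C@:5]1(C(F)(F)F)[CH:9]=[CH:7]2`

`O=c1o[cH:4][cH:7][cH:9][c:5]1C(F)(F)F.[CH:3]#[CH:8]>>O=C1O[C@H:4]2[CH:7]=[CH:9][C@:5]1(C(F)(F)F)[CH:3]=[CH:8]2`

The pair shown is made of two reactions of a single class: each time, from left to right as drawn, a Diels-Alder reaction of a 2-pyrone with an alkyne.

The two reactions differ at a single atom: C3 of the alkyne carries a dimethoxyboryl group, bound through boron, in the dimethoxyboryl member and a hydrogen atom in the hydrogen member. The left-hand side of each reaction holds two molecules: the pyrone, with a trifluoromethyl group on C5, and the alkyne, whose triple bond joins C3 and C8. The right-hand side holds one molecule, a bridged bicyclic lactone.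

In both members, the right-hand side has two new bonds, C5-C3 and C4-C8, and no pair of atoms bonded on the left is unbonded on the right. C3-C8, a triple bond on the left, is a double bond on the right. With the pyrone ring read as alternating single and double bonds, C5-C9 drops to a single bond, C7-C4 drops to a single bond, and C9-C7 rises to a double bond. A carbon ring through C5, C3, C8, C4, C7 and C9 closes, and C4 and C5 become bridgeheads, spanned by the ring oxygen and the carbonyl carbon.

The changed group stands directly on C3, an atom whose bonds change, on both sides. On the left, C3 is one end of the triple bond. On the right, C3 is the alkene carbon bound to C5, the carbon that holds the trifluoromethyl group.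

Both reaction energies are defined alike: the difference between the separate, relaxed molecules of the two sides, with the left-hand side subtracted; lower means more negative or less positive, and a lower member is named only where the two differ by more than 1.0 kcal/mol; structures are not part of the comparison: reactants and products are those optimised at B3LYP-D3(BJ)/def2-SVP for both levels; neither the kind of energy nor the medium changes: each number is an electronic reaction energy in the gas phase.

At B3LYP/def2-SVP, -22.1 kcal/mol is computed as the reaction energy of the dimethoxyboryl member, -31.8 kcal/mol as that of the hydrogen member, so that the hydrogen member lies 9.7 kcal/mol lower.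

The dimethoxyboryl member's reaction energy at B3LYP-D3(BJ)/def2-SVP amounts to -33.3 kcal/mol, the hydrogen member's to -38.8 kcal/mol, so that the hydrogen member lies 5.5 kcal/mol lower.

Run the hydrogen member's reaction forwards and the dimethoxyboryl member's backwards, on paper: the energy of that exchange is the hydrogen member's reaction energy less the dimethoxyboryl member's.

Putting B3LYP-D3(BJ)/def2-SVP in place of B3LYP/def2-SVP shifts the dimethoxyboryl member's reaction energy by -11.2 kcal/mol and the hydrogen member's by -7.0 kcal/mol; the difference was -9.7 kcal/mol and becomes -5.5 kcal/mol: a change of 4.2 kcal/mol.

Within the class (550 counted pairs from 320 reactions), by size, reaction energies shift by 8.9 kcal/mol in the median and differences change by 1.2 kcal/mol; eight in ten differences change by no more than 2.3 kcal/mol; of 433 pairs with a lower member at B3LYP/def2-SVP, that member is still the lower at B3LYP-D3(BJ)/def2-SVP in 377, the other one in 4, and the call is too close in 52; this pair is one of the pairs counted for the class.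

Given a further pair from this class, estimate the difference at B3LYP-D3(BJ)/def2-SVP by the one at B3LYP/def2-SVP; eight times out of ten the two lie within 2.3 kcal/mol; the lower member stays the lower in 377 of 433 pairs that can be ranked; one reaction energy alone shifts by 8.9 kcal/mol in the median, at least double the 1.2 kcal/mol of a difference; whether either level is right in itself, these counts do not say.

Carried over unchanged, this pair's difference would be off by 4.2 kcal/mol, outside the 2.3 kcal/mol allowed; the hydrogen member stays the lower member, at B3LYP/def2-SVP and at B3LYP-D3(BJ)/def2-SVP.

How often such an estimate holds was counted on some computed cases of the class; for further cases it may hold less often.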